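You asked which bonds form and which break in this step, and the drawing is the place to begin. `[Pd+:1]<-1<-2(<-[P:2](CC[P:5]2(C)C)(C)C)([c:4]2cc3[nH]cc(-c4nc([nH]c4)-c4c[nH]c5ccccc54)c3cc2)<-[CH2:6]=[CH:3]1C#N>>[Pd+:1]<-12<-3(<-[P:2](C)(CC[P:5]3(C)C)C)<-[cH]3[c:4]1([CH2:6][C@@H:3]2C#N)ccc1c3[nH]cc1-c1c[nH]c(n1)-c1c2c([nH]c1)cccc2`. As drawn, C4-C6 forms, Pd1-C6 breaks and Pd1-C4 loosens. In kind, the step is an insertion of an alkene into a bond between cationic palladium and an aryl carbon. C4 belongs to the benzene ring of an indole; the other ring of that indole carries an imidazole, and the imidazole carries a second indole. A neural network potential named OrbMol v2 gave geometries and energies. Now read the metal. Besides the aryl carbon, Pd1 holds the alkene C3-C6 side-on, with a nitrile group on C3 and a terminal methylene at C6. In the starting complex Pd1 holds bis(dimethylphosphino)ethane. The nitrogens of both indoles and of the imidazole stay away from Pd1 in both drawings, each ring keeping its own hydrogen on nitrogen. What charge does the whole carry, and is any partner ion present? The whole bears a single positive charge in all, and no counterion was included. Which atoms stand opposite each other, and were other arrangements computed? At the start C4 stands across Pd1 from P5, at the end C3 from P2, and no rearranged form was computed. Must the alkene turn before it inserts? At the start the alkene already lies near the plane of the other ligands, and the cost of turning it from an upright form is not counted. In the end drawing, C6 has become a methylene between C4 and C3, while C3, with its nitrile and one hydrogen, stays on Pd1. Where does the aryl ring finish? At the end the ring that moved is held side-on by Pd1, through C4 and a neighbouring carbon, drawn as two arrows.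

Now walk through the three points, beginning with the new bond. C4-C6 comes to 2.09 Å at the saddle, against 2.66 Å in the reactant form and 1.52 Å in the product form. Turn to the metal's hold on the two carbons involved. In the reactant form Pd1-C4 is 2.06 Å, at the saddle point 2.13 Å. Pd1-C6 runs from 2.34 Å through 2.30 Å at the saddle to 2.71 Å. Then follow the old alkene. In the reactant form C3-C6 is 1.36 Å, at the saddle point 1.42 Å, in the product form 1.54 Å. Pd1-C3 is 2.14 Å at the saddle and 2.08 Å in the product form. The chelate ring finishes the geometry. Pd1-P5 passes from 2.37 Å in the reactant form to 2.31 Å in the transition structure and to 2.23 Å in the product form. Pd1-P2 is 2.26 Å in the reactant form, 2.30 Å at the saddle and 2.36 Å in the product form. OrbMol v2 was fitted to ωB97M-V/def2-TZVPD, and a small network trained at this level on like steps corrected its electronic energies. What, then, does the insertion cost, and where does it end? Energies are gas-phase electronic energy, measured from the starting minimum. The step has to pass a 4.2 kcal/mol barrier. One initial conformer stands behind the barrier. Counted from the start, the final form is 33.1 kcal/mol lower. The product form then faces a return barrier of 37.3 kcal/mol.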